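`C[C:8]#[N+:9][O-:4].C[C:1](C(F)(F)F)=[O:2]>>C[C:8]1=[N:9][O:4][C@@:1](C)(C(F)(F)F)[O:2]1`

`[CH:8]#[N+:9][O-:4].C[C:1](C(F)(F)F)=[O:2]>>C[C@@:1]1(C(F)(F)F)[O:4][N:9]=[CH:8][O:2]1`

The two reactions drawn here belong to one class: read from left to right, each is a 1,3-dipolar cycloaddition of a nitrile oxide to a carbonyl group.

The same ketone reacts in the methyl member and in the hydrogen member: its carbonyl carbon C1 carries a methyl group and a trifluoromethyl group and is double-bonded to O2. The other partner in each reaction is a nitrile oxide, an unbranched chain of C8, N9 and O4. In this chain C8 is triply bonded to N9, which bears a formal positive charge, and O4, singly bonded to N9, bears a formal negative charge. In each member two bonds form: C8-O2 joins one end of the chain to the carbonyl oxygen, and O4-C1 joins the other end to the carbonyl carbon. C8-N9 drops to a double bond, O2-C1 drops to a single bond, and no bond breaks as drawn. The one change from member to member is the group on C8: a methyl group in the methyl member, a hydrogen atom in the hydrogen member. This group stands directly on an atom that gains a bond. Each product is a neutral five-membered ring in the sequence C8, N9, O4, C1, O2, and C1 is a stereocentre in it.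

Gaps of 1.0 kcal/mol or less are left uncalled; one set of geometries, from B3LYP-D3(BJ)/def2-SVP, serves both kinds of energy, and the harmonic frequencies come from there too; either member's barrier starts from the separated molecules; all barriers here come from one level, B3LYP-D3(BJ)/def2-SVP, in the gas phase; 298.15 K and 1 atm, ideal gas, are the conditions of the free energies; two freely moving molecules have become one body at the saddle point, which trades translation and rotation for vibration, and the free energy counts this trade where the electronic energy does not.

In electronic energy the barrier is 5.3 kcal/mol for the methyl member and 10.3 kcal/mol for the hydrogen member: the two lie 5.0 kcal/mol apart, and the methyl member has the lower barrier.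

In free energy one finds a barrier of 18.6 kcal/mol for the methyl member and of 23.7 kcal/mol for the hydrogen member: the methyl member has the lower barrier, by 5.1 kcal/mol.

The methyl member's barrier moves by +13.3 kcal/mol from electronic energy to free energy, the hydrogen member's by +13.4 kcal/mol; the gap, the hydrogen member's barrier less the methyl member's, goes from +5.0 kcal/mol to +5.1 kcal/mol: a move of 0.1 kcal/mol.

Among 38 counted pairs that 39 reactions of the class form, a barrier's move has a median size of 13.4 kcal/mol, a gap's move one of 0.6 kcal/mol, and eight of ten gaps move by no more than 1.4 kcal/mol; where the gap is called in electronic energy, in 33 pairs, the order holds in free energy in 28, turns in none and is too close to call in 5; the count takes in this pair too.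

As for a further pair of this class, the estimate of the gap in free energy is the gap in electronic energy, to within 1.4 kcal/mol in eight cases of ten; the barriers themselves move at least twice as far: 13.4 kcal/mol in the median against 0.6 kcal/mol; what is counted is what the change of the kind of energy does to a pair's gap, not the error of the harmonic treatment.

With 0.1 kcal/mol, the move of this pair's gap lies within the allowance of 1.4 kcal/mol; the pair's order holds: the methyl member has the lower barrier in electronic energy and in free energy.

How often such an estimate holds was counted on some computed cases of the class; for further cases it may hold less often.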